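The bonds to be made and altered are read off the labelled reaction `C[c:4]1[c:2](O)[cH:1][nH][c:3]1O>>C[C:4]1=[C:2](O)[CH:1]2N[C:3]12O`. Sorted by what happens to the bonds, this step stands with steps that start from one molecule, from two public data sets, recomputed at one level, in which likewise a carbon-carbon bond forms, an aromatic carbon-carbon bond becomes a double bond, two aromatic carbon-carbon bonds become single bonds and two aromatic carbon-nitrogen bonds become single bonds. The class takes in which changing bonds share an atom and leaves out all else in a structure; in size the members go up to 9 non-hydrogen atoms. The reactant is a pyrrole, a five-membered aromatic ring of one nitrogen and four carbons, with a hydrogen on the nitrogen. The nitrogen is bonded to C1 and C3. C1 bears a hydrogen and C3 bears a hydroxy group. C2, bonded to C1, bears a second hydroxy group, and C4, bonded to C2 and C3, bears a methyl group. One new bond has to be made: C3-C1 forms. In the same step, C3-C4 drops to a single bond, C2-C1 drops to a single bond and C2-C4 rises to a double bond. The product has two rings that share the new bond: a three-membered ring of C1, C3 and the nitrogen, and a four-membered ring of C1, C2, C4 and C3. C1 now bears its hydrogen, the nitrogen, C2 and C3, while C3 bears its hydroxy group, the nitrogen, C4 and C1. The new double bond C2-C4 carries a hydroxy group on C2 and the methyl group on C4. In this class one molecule passes through the saddle point; its barriers here are measured from the minimum at the reactant end of the path, at B3LYP-D3(BJ)/def2-SVP, gas phase, on that level's own geometries and harmonic frequencies. To the electronic barrier is added the change in zero-point energy, the energy that a molecule's vibrations keep even at absolute zero. This step's barrier is 85.0 kcal/mol in electronic energy and 83.6 kcal/mol with zero-point energy: a correction of -1.4 kcal/mol. Four in five of 58 counted steps of the class show a correction from -2.9 kcal/mol to -1.6 kcal/mol, median -2.4 kcal/mol; this step's correction lies over that range. With 2.4 kcal/mol taken off, the electronic barrier met the barrier with zero-point energy within 0.8 kcal/mol in at least four of five counted steps; the same serves for a further step of the class. On this step the rule predicts 82.6 kcal/mol, the calculation finds 83.6 kcal/mol, 1.0 kcal/mol away, outside the margin.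

How often such an estimate holds was counted on some computed cases of the class; for further cases it may hold less often.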